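If I look only at the two drawn molecules, how close can I get to the transition state of this ring closure and to the height of its barrier?

Begin with what the forecaster could see, and what not. It had the two drawn molecules, the bonds that change, the level, the medium and the question asked. Every number of the calculation stayed hidden from it. Partner A is `CC[C:4](C)=[C:6]=O`, which bears C4 and C6, and partner B is `[O:7]=[CH:8]C(F)F`, which bears O7 and C8. Partner A carries an ethyl group and a methyl group on C4, and partner B carries a difluoromethyl group on C8. The drawn product holds a four-membered ring. Two bonds form, C4-C8 and C6-O7. C4-C6 drops to a single bond, and C8-O7 drops to a single bond as well.

From these structures the forecaster pictured a thermal ring closure in which the two new bonds would form unevenly. The forecaster reasoned that C6 would be strongly electrophilic and that O7 would attack it readily. It expected a strongly asynchronous transition state, with C6-O7 substantially formed and C4-C8 still long. The forecaster thought that the difluoromethyl group would make C8 a better acceptor for C4, and that this would ease the barrier. It thought the two alkyl groups on C4 would help the carbon-carbon bond but would slightly hinder the attack by oxygen. The forecaster judged that the barrier would be typical of uncatalysed ring closures of this kind, moderated by the fluorinated group. The forecaster concluded that one bond largely made and the other barely begun would mean intermediate progress along the path, and that the transition state would be central.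

Now to the calculation, one item at a time. The saddle point carries a single imaginary frequency of 571i cm-1. In that motion both ring bonds take part: of the stretching of the two forming bonds in the imaginary mode, C4-C8 makes up 44%, and of the stretching of the two forming bonds in the imaginary mode, C6-O7 makes up 56%.

Take the carbon-carbon bond next. The optimised structure has C4-C8 at 1.99 Å at the transition state, set beside C4-C8 at 1.55 Å at the product end of the path. The blind forecast of 2.30 Å for C4-C8 at the transition state was 0.31 Å too long.

The carbon-oxygen ring bond gets the same treatment. Here the path gives C6-O7 at 2.16 Å, set beside C6-O7 at 1.37 Å at the product end of the path. The blind forecast of 1.85 Å for C6-O7 at the transition state was 0.31 Å too short.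

Lengths alone leave open how far each bond has come, and for that we need a scale: charges are IAO charges and bond orders are Wiberg bond orders in the IAO basis, at B3LYP-D3(BJ)/def2-SVP. The two new bonds show a bond order of 0.45 for C4-C8 at the transition state and a bond order of 0.22 for C6-O7. The two drawn double bonds show a bond order of 1.27 for C4-C6 and a bond order of 1.39 for C8-O7. C4-C8 has made 45% of its change in bond order, and C6-O7 has made 21% of its change in bond order. On average the two forming bonds stand at 33% of their change in bond order. The blind forecast that the transition state would be central does not hold: this is an early transition state.

Which way does charge run between the partners? Start with the frontier orbitals. Partner A offers the HOMO of partner A at -5.9 eV at B3LYP-D3(BJ)/def2-SVP and the LUMO of partner A at -0.8 eV at B3LYP-D3(BJ)/def2-SVP. Partner B offers the HOMO of partner B at -7.9 eV at B3LYP-D3(BJ)/def2-SVP and the LUMO of partner B at -1.9 eV at B3LYP-D3(BJ)/def2-SVP. Across the pair, the gap from the HOMO of partner A to the LUMO of partner B at B3LYP-D3(BJ)/def2-SVP, 4.0 eV, is smaller than the gap from the HOMO of partner B to the LUMO of partner A at B3LYP-D3(BJ)/def2-SVP, 7.1 eV. The charge itself follows that direction: partner A has given up 0.32 e of charge at the transition state, and partner B has taken up 0.32 e of charge at the transition state. Atom by atom, the carbon end of partner A shows a charge of -0.19 e on C4 at the reactant end of the path and a charge of -0.09 e on C4 at the transition state. The oxygen of partner B shows a charge of -0.36 e on O7 at the reactant end of the path and a charge of -0.55 e on O7 at the transition state.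

That leaves the energies, and one convention serves them: barriers are counted from the separated molecules; unless something else is named they are given in enthalpy, in the gas phase, at ωB97M-V/def2-TZVP//B3LYP-D3(BJ)/def2-SVP. The closing of the ring carries a -37.5 kcal/mol reaction energy in enthalpy between the separate, relaxed molecules of the two sides at ωB97M-V/def2-TZVP//B3LYP-D3(BJ)/def2-SVP in the gas phase. Next comes the breakdown by partner: the 15.8 kcal/mol of electronic energy to distort partner A, the 12.9 kcal/mol of electronic energy to distort partner B and the electronic interaction energy of -10.4 kcal/mol between them add up to the barrier of 18.3 kcal/mol in electronic energy above the separated molecules at B3LYP-D3(BJ)/def2-SVP in the gas phase. For the height of the step, the calculation gives a 21.4 kcal/mol barrier in enthalpy above the separated molecules at ωB97M-V/def2-TZVP//B3LYP-D3(BJ)/def2-SVP in the gas phase. The blind forecast of 28.0 kcal/mol for the barrier in enthalpy above the separated molecules at ωB97M-V/def2-TZVP//B3LYP-D3(BJ)/def2-SVP in the gas phase was 6.6 kcal/mol too high.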